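`N[C:9](O)=[O:8].O=[C:1](O)[NH2:2]`

The forecaster pictured a four-centre exchange between two identical molecules. The drawn structures fix what has to happen: C9-N2 forms, O8-C1 forms, C1-N2 breaks, and C9-O8 drops to a single bond. Each molecule carries an amino group, a hydroxyl group and a carbonyl oxygen on one carbon. Partner A is `NC(=O)O`, which bears O8 and C9, and partner B is `NC(=O)O`, which bears C1 and N2. In the product, C9 bears two amino groups, a hydroxyl group and the bridging O8, while C1 keeps its carbonyl and its hydroxyl group.

What could be said from the structures alone? The forecaster judged O8 a poor nucleophile because it was a neutral carbonyl oxygen. It reasoned that C1 would be deactivated by its own amino and hydroxyl groups. The forecaster assumed that N2 would leave as a neutral amino group with no proton relay. It argued that C1-N2 would be a strong bond to break. The forecaster expected C9 to lose its conjugation in the product. The four-membered ring of reacting atoms should force poor overlap. The forecaster concluded that all of this would push up the barrier. The transition state should therefore come late and should resemble the product. C1-N2 should be considerably stretched by then, and C9-N2 should be largely formed and the shorter of the two.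

Three things have to be known now: how high the saddle point stands, how long the changing bonds are there, and how far along those bonds have come. The height comes first, and a height means nothing until its terms are fixed. Here they are: energies are given in electronic energy at B3LYP-D3(BJ)/def2-SVP in the gas phase, unless something else is named, and a barrier is counted from the complex of the two partners. The calculation gives a barrier in electronic energy above the complex of the two partners at B3LYP-D3(BJ)/def2-SVP in the gas phase that comes to 68.9 kcal/mol. The blind forecast of 45.0 kcal/mol for the barrier in electronic energy above the complex of the two partners at B3LYP-D3(BJ)/def2-SVP in the gas phase was 23.9 kcal/mol too low.

How do the two ends of the path compare? The computed profile has a 29.2 kcal/mol reaction energy in electronic energy between the minima at the two ends of the path at B3LYP-D3(BJ)/def2-SVP in the gas phase. A sceptic then asks what is spent on deforming each partner, and what comes back from their contact. The electronic distortion energy of partner A at B3LYP-D3(BJ)/def2-SVP in the gas phase, 43.3 kcal/mol, is larger than that of partner B, 29.1 kcal/mol. Set against both stands an electronic interaction energy of -15.5 kcal/mol between the two distorted partners at the transition state at B3LYP-D3(BJ)/def2-SVP in the gas phase.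

Now the geometry, one bond at a time, starting with the bond that has to break. The path takes it from C1-N2 at 1.34 Å at the reactant end of the path to C1-N2 at 1.55 Å at the transition state. The forecast of 1.95 Å for C1-N2 was 0.40 Å too long. What about the forming bond to N2? The optimised structures show C9-N2 at 1.43 Å at the product end of the path and C9-N2 at 1.64 Å at the transition state. The forecast of 1.75 Å for C9-N2 was 0.11 Å too long, which counts as a hit. But the guess that C9-N2 would be shorter than C1-N2 at the transition state does not hold. One length remains, that of the bridge to the bridging oxygen, and it runs from O8-C1 at 1.80 Å to O8-C1 at 1.33 Å at the product end of the path.

Lengths alone leave open how much bonding is there, so a measure of electrons is needed. Charges are IAO charges and bond orders are Wiberg bond orders in the IAO basis. Which pair of frontier orbitals lies closer, and does charge cross between the partners? The gap from the HOMO of partner B to the LUMO of partner A, 7.9 eV, is smaller than the gap from the HOMO of partner A to the LUMO of partner B, 8.7 eV. Partner A has taken up 0.19 e of charge at the transition state, and partner B has given up 0.19 e of charge at the transition state.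

What remains of each bond at the saddle point? The computed values are a C9-N2 bond order of 0.68 at the transition state, an O8-C1 bond order of 0.42 and a C1-N2 bond order of 0.76. The carbonyl of partner A stands with a C9-O8 bond order of 1.15. How far has each bond travelled between its two ends? C9-N2 stands at 65% of its change in bond order, and C1-N2 stands at 40% of its change in bond order. O8-C1 stands at 38% of its change in bond order. On average the three forming and breaking bonds stand at 48% of their change in bond order. Does the path pause anywhere on the way? Along the path the bonds change in one stage. As for the look of the saddle point, the blind forecast that the transition state would be late does not hold: this is a central transition state.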